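A forecaster working blind had the structures of this step, the bonds that change, the level, the medium and the question asked; it saw no number of the calculation. The step is drawn as `Cl[C:6]#[N+:3][O-:7].CO[C:1]1=[CH:9]CCCC1>>CO[C@:1]12CCCC[C@H:9]1[C:6](Cl)=[N:3][O:7]2`. The step drawn here, read from left to right, is a 1,3-dipolar cycloaddition of a nitrile oxide to an alkene. Partner A is `[O-:7][N+:3]#[C:6]Cl`, which bears N3, C6 and O7, and partner B is `CO[C:1]1=[CH:9]CCCC1`, which bears C1 and C9. In partner A, C6 carries the chlorine atom and a triple bond to N3, N3 bears a formal positive charge, and O7 bears a formal negative charge. In partner B, a six-membered ring holds a double bond between C1 and C9, C1 carries the methoxy group, and C9 carries one hydrogen atom. Two bonds form, C6-C9 and O7-C1, so a new five-membered ring of C1, C9, C6, N3 and O7 closes onto the old six-membered ring, with C1 and C9 shared between the two. C9-C1 drops to a single bond. C6-N3 is drawn as a double bond in the product, and the chlorine atom stays on C6. C1 keeps its methoxy group and gains O7 as a neighbour, while C9 keeps its hydrogen atom.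

The forecaster reasoned that C6 would be the better-matched partner for the alkene, so it expected C6-C9 to be the shorter forming bond at the transition state. The forecaster expected O7-C1 to stay long, since it would end at a carbon bearing both the ring and the methoxy group. The forecaster reasoned that the chlorine atom on C6 would make that carbon more electrophilic, which should help the barrier. The forecaster argued that the substituted ring alkene would add cost at the forming O7-C1 bond. It reasoned that bringing two molecules together would add an entropic penalty. From these terms the forecaster inferred one value for the barrier in free energy. The forecaster concluded that the transition state would be early, since it expected the step to release energy.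

The optimised saddle point has C6-C9 at 2.28 Å at the transition state. The forecast of 2.12 Å for C6-C9 was 0.16 Å too short. On the oxygen side the structure has O7-C1 at 2.75 Å. The forecast of 2.42 Å for O7-C1 was 0.33 Å too short. For comparison, the finished ring has C6-C9 at 1.50 Å at the product end of the path and O7-C1 at 1.45 Å.

Bond orders are Wiberg bond orders in the IAO basis and charges are IAO charges, at B3LYP-D3(BJ)/def2-SVP. Of the forming bonds the saddle point shows C6-C9 with a bond order of 0.24 at the transition state and O7-C1 with a bond order of 0.10. Alongside these it shows C6-N3 with a bond order of 2.09, C9-C1 with a bond order of 1.56 and O7-N3 with a bond order of 1.37. As for progress, C6-C9 has covered 24% of the way to its product bond order, and O7-C1 has covered 11% of the way to its product bond order. On average the two forming bonds stand at 18% of their change in bond order. The saddle point carries a synchronicity of 0.63 at the transition state. The blind forecast that the transition state would be early holds: this is an early transition state. Along the path C6-C9 changes before O7-C1, and along the path the bonds change in one stage.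

For the energies, barriers are counted from the separated molecules; unless something else is named they are given in free energy (low modes after Grimme, 1 M), in the gas phase, at PBE0-D3(BJ)/def2-TZVP//B3LYP-D3(BJ)/def2-SVP. Between the frontier orbitals of the two partners, the gap from the HOMO of partner B to the LUMO of partner A at B3LYP-D3(BJ)/def2-SVP, 5.2 eV, is smaller than the gap from the HOMO of partner A to the LUMO of partner B at B3LYP-D3(BJ)/def2-SVP, 8.0 eV. At the saddle point itself, partner B has given up 0.16 e of charge at the transition state, and partner A has taken up 0.16 e of charge at the transition state. Deforming the partners into their saddle-point shapes has its cost: the electronic distortion energy of partner B at B3LYP-D3(BJ)/def2-SVP in the gas phase, 7.7 kcal/mol, is smaller than that of partner A, 12.4 kcal/mol. Opposite these stands an electronic interaction energy of -16.1 kcal/mol between the two distorted partners at the transition state at B3LYP-D3(BJ)/def2-SVP in the gas phase. Over the whole step the calculation gives a reaction energy of -44.0 kcal/mol in free energy (low modes after Grimme, 1 M) between the separate, relaxed molecules of the two sides at PBE0-D3(BJ)/def2-TZVP//B3LYP-D3(BJ)/def2-SVP in the gas phase. The electronic climb to the saddle point comes out as a 4.1 kcal/mol barrier in electronic energy above the separated molecules at B3LYP-D3(BJ)/def2-SVP in the gas phase. Next comes a 19.2 kcal/mol barrier in free energy (low modes after Grimme, 1 M) above the separated molecules at PBE0-D3(BJ)/def2-TZVP//B3LYP-D3(BJ)/def2-SVP in the gas phase. The blind forecast of 21.0 kcal/mol for the barrier in free energy (low modes after Grimme, 1 M) above the separated molecules at PBE0-D3(BJ)/def2-TZVP//B3LYP-D3(BJ)/def2-SVP in the gas phase was 1.8 kcal/mol too high, which counts as a hit.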